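Which bonds change in `C[Si](C)(C)C[N:3]1[CH2:2][CH2:5][C:4]1=O>>C[Si](C)(C)C[N:3]=[C:4]=O.[CH2:2]=[CH2:5]`, and what barrier does this step have in two kinds of calculation, set beside the other steps of its class?

The step drawn here, read from left to right, is a [2+2] cycloreversion of a beta-lactam to an alkene and an isocyanate.

The bonds to be broken are C5-C4 and C2-N3, and the bonds to be made are new pi bonds in C5-C2 and N3-C4, each of which rises to a double bond. The reactant is a four-membered ring of N3, C2, C5 and C4. N3 is the ring nitrogen: it is bonded to C2, to the carbonyl carbon C4 and, outside the ring, to the methylene carbon of a trimethylsilylmethyl group, whose silicon bears three methyl groups. C4 carries the carbonyl oxygen outside the ring and is bonded to C5. C2 and C5 are methylene carbons, each with two hydrogens, joined to each other by a single bond. No atom carries a formal charge on either side of the reaction. One product is an isocyanate: C4 now bears double bonds to N3 and to oxygen, and N3 bears only C4 and the silylmethyl group. The other product is ethene, made of C2 and C5.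

On geometries from B3LYP-D3(BJ)/def2-SVP throughout: electronic energies in the gas phase, with barriers from the reactant at its lowest located minimum. This step's barrier reads 60.9 kcal/mol at B3LYP-D3(BJ)/def2-SVP and 55.1 kcal/mol at B3LYP-D3(BJ)/def2-TZVP, a move by -5.8 kcal/mol. That move has a median of -4.8 kcal/mol in its class (43 steps computed alike) and runs from -5.3 kcal/mol to -4.2 kcal/mol in eight of ten: this step lies under the lower end of that span. For a next step of this class computed alike, add the class's median to its barrier at B3LYP-D3(BJ)/def2-SVP and allow 0.6 kcal/mol either way for the barrier at B3LYP-D3(BJ)/def2-TZVP: in the class itself that held for eight of ten or more of the steps. 5.8 kcal/mol is this step's miss with nothing added, 1.0 kcal/mol its miss with the median added (60.9 kcal/mol gives 56.1 kcal/mol, against 55.1 kcal/mol at B3LYP-D3(BJ)/def2-TZVP); the second is outside the allowance. This step belongs to the 43 steps counted.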